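The forecaster could see the structures and the bonds that change. It could see no number of the calculation. I start from the same drawing: `CC[CH:3]=[N+:4]=[N-:5].C[C:1]#[C:6]c1ncco1>>CC[C@H:3]1[N:4]=[N:5][C:6](c2ncco2)=[C:1]1C`.

As drawn, from left to right, this step is a 1,3-dipolar cycloaddition of a diazo compound to an alkyne.

Partner A is `CC[CH:3]=[N+:4]=[N-:5]`, which bears C3, N4 and N5, and partner B is `C[C:1]#[C:6]c1ncco1`, which bears C1 and C6. I read the groups off one by one. C3 bears an ethyl group. C1 bears a methyl group. C6 bears the oxazole ring. Two bonds form: C3-C1 and N5-C6. C3-N4 drops to a single bond. In the product C1 and C6 are joined by a double bond, and so are N4 and N5. The product holds a ring of five atoms.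

Now the forecaster's reasoning. The forecaster reasoned that C3 would be the nucleophilic end of the dipole. The forecaster judged that C3-C1 would be the stronger interaction of the two. It expected C3-C1 to be the shorter bond at the transition state, with N5-C6 the longer one. The forecaster judged the alkyne to be only moderately activated. It thought the methyl group would offer little push. The forecaster inferred its figure for the barrier from those two points. It reasoned that forming two sigma bonds and a cyclic azo system would make the step strongly exothermic. It concluded that the transition state should be early, with both forming bonds long.

I turn to the calculation and go straight to the saddle point. It has a single imaginary frequency of 405i cm-1. The path has a single stage. The reacting atoms form a ring of five atoms there.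

I start with C3-C1. The optimised structure has a C3-C1 distance of 2.20 Å at the transition state. The forecast of 2.25 Å for C3-C1 is 0.05 Å longer than the calculated value and counts as a hit.

Then N5-C6. The same structure has an N5-C6 distance of 2.44 Å. The forecast of 2.55 Å for N5-C6 is 0.11 Å longer than the calculated value and counts as a hit.

I carry both bonds on to the product, which has a C3-C1 distance of 1.50 Å at the product end of the path and an N5-C6 distance of 1.43 Å. I check the motion in the imaginary mode too. Of the stretching of the two forming bonds in the imaginary mode, C3-C1 makes up 67%, and of the stretching of the two forming bonds in the imaginary mode, N5-C6 makes up 33%.

Now the height of the climb. Energies are given in electronic energy at ωB97M-V/def2-TZVP//B3LYP-D3(BJ)/def2-SVP in the gas phase, unless something else is named, and a barrier is counted from the complex of the two partners. In the calculation I find a barrier in electronic energy above the complex of the two partners at ωB97M-V/def2-TZVP//B3LYP-D3(BJ)/def2-SVP in the gas phase that comes to 19.2 kcal/mol. The blind forecast of 14.5 kcal/mol for the barrier in electronic energy above the complex of the two partners at ωB97M-V/def2-TZVP//B3LYP-D3(BJ)/def2-SVP in the gas phase lies 4.7 kcal/mol under the calculated value. For the whole step I note a reaction energy in electronic energy between the minima at the two ends of the path at ωB97M-V/def2-TZVP//B3LYP-D3(BJ)/def2-SVP in the gas phase that comes to -55.8 kcal/mol.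

I go back to the saddle point, with one note in hand: the charges are IAO charges and the bond orders are of Wiberg's kind, in the IAO basis, at B3LYP-D3(BJ)/def2-SVP. The two new bonds show C3-C1 with a bond order of 0.32 at the transition state and N5-C6 with a bond order of 0.20. The bonds already present in the partners stand at C3-N4 with a bond order of 1.29, C1-C6 with a bond order of 2.43 and N4-N5 with a bond order of 2.32.

What about the charge? On C3 I find -0.25 e on C3 at the reactant end of the path and then -0.13 e on C3 at the transition state. I count it by partner as well. Partner A has given up 0.15 e of charge at the transition state, and partner B has taken up 0.15 e of charge at the transition state.

How far have the new bonds come? C3-C1 has covered 32% of the way to its product bond order at the transition state, and N5-C6 has covered 18% of the way to its product bond order. I average the pair: on average the two forming bonds stand at 25% of their change in bond order. The structure also has a synchronicity of 0.73 at the transition state. Along the path N5-C6 lags behind C3-C1. On the place of the transition state along the path, the blind forecast that the transition state would be early holds: the transition state is early.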